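The forecaster thought at once of an addition of dihydrogen across a conjugated chain, in which the two hydrogen atoms would land on carbons that would not be neighbours. Partner A is `[H][H]`, which bears Ha and Hb, and partner B is `C/[CH:6]=[C:9](/C)[CH:5]=[C:2]=N`, which bears C2, C5, C6 and C9. In partner B, C6 carries a methyl group and is doubly bonded to C9. C9 carries the second methyl group and is singly bonded to C5, and C5 is doubly bonded to C2, the carbon that holds the nitrogen. In the product, C2, C5 and C9 make up a three-membered ring, and C2 keeps its double bond to nitrogen outside that ring. Three bonds form: C5-Ha, C6-Hb and C9-C2. Ha-Hb breaks, while C9-C6 and C5-C2 each drop to a single bond.

The forecaster reasoned that the hydrogen-hydrogen bond would be costly to break, with little polarity to exploit. It reasoned that the two hydrogen atoms would have to bridge C5 and C6 across C9, and that C2 would have to swing toward C9 to build the three-membered ring. The forecaster judged that this ring closure and the loss of conjugation would add to the cost. The forecaster thought that the strong new carbon-hydrogen bonds would repay that cost only in part. The forecaster reasoned its way from these costs to a figure for the barrier. The forecaster argued that the hydrogen-hydrogen bond would have to be substantially broken before the new bonds were strong, so the transition state should be central. Both forming carbon-hydrogen bonds were expected to be stretched well beyond their final lengths, and the bond to C5 should be somewhat shorter than the bond to the methyl-bearing C6.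

Unless something else is named, an energy here is an electronic energy at ωB97M-V/def2-TZVP on geometries from B3LYP-D3(BJ)/def2-SVP in the gas phase, and a barrier is counted from the complex of the two partners. The next question is the height of the climb from that complex to the saddle point. In the calculation, on the geometries optimised at B3LYP-D3(BJ)/def2-SVP, the saddle point's and those of the minima on both sides, the barrier in electronic energy above the complex of the two partners in the gas phase comes to 68.3 kcal/mol at B3LYP-D3(BJ)/def2-SVP, 76.3 kcal/mol at M06-2X/def2-TZVP and 74.7 kcal/mol at ωB97M-V/def2-TZVP. The blind forecast of 62.0 kcal/mol for the barrier in electronic energy above the complex of the two partners at ωB97M-V/def2-TZVP//B3LYP-D3(BJ)/def2-SVP in the gas phase lies 12.7 kcal/mol under the calculated value. Beyond the saddle point stands the product, with a reaction energy of -21.8 kcal/mol in electronic energy between the minima at the two ends of the path at ωB97M-V/def2-TZVP//B3LYP-D3(BJ)/def2-SVP in the gas phase.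

The frontier orbitals can be read next. Partner A has the HOMO of partner A at -11.6 eV at B3LYP-D3(BJ)/def2-SVP and the LUMO of partner A at 1.9 eV at B3LYP-D3(BJ)/def2-SVP. Partner B has the HOMO of partner B at -5.6 eV at B3LYP-D3(BJ)/def2-SVP and the LUMO of partner B at -0.3 eV at B3LYP-D3(BJ)/def2-SVP. Set side by side, the gap from the HOMO of partner A to the LUMO of partner B at B3LYP-D3(BJ)/def2-SVP, 11.3 eV, is larger than the gap from the HOMO of partner B to the LUMO of partner A at B3LYP-D3(BJ)/def2-SVP, 7.6 eV.

Now the geometry of the saddle point, which carries a single imaginary frequency of 1788i cm-1. Partner A enters the path with Ha-Hb at 0.76 Å at the reactant end of the path, and the saddle point has Ha-Hb at 1.12 Å at the transition state. The new bond at C5 ends the path with C5-Ha at 1.10 Å at the product end of the path, and the saddle point has C5-Ha at 1.48 Å at the transition state. The forecast of 1.45 Å for C5-Ha is 0.03 Å shorter than the calculated value and counts as a hit. At C6 the corresponding pair is C6-Hb at 1.11 Å at the product end of the path and C6-Hb at 1.49 Å at the transition state. The forecast of 1.55 Å for C6-Hb is 0.06 Å longer than the calculated value and counts as a hit. The ring bond between C9 and C2 comes to C9-C2 at 1.48 Å at the product end of the path, and the saddle point has C9-C2 at 2.13 Å at the transition state.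

The motion across the saddle point divides as follows. Of the stretching of the four forming and breaking bonds in the imaginary mode, Ha-Hb makes up 59%, and of the stretching of the four forming and breaking bonds in the imaginary mode, C5-Ha makes up 20%. Likewise, of the stretching of the four forming and breaking bonds in the imaginary mode, C6-Hb makes up 20%, and of the stretching of the four forming and breaking bonds in the imaginary mode, C9-C2 makes up 0%.

Bonding at the saddle point comes next: bond orders are Wiberg bond orders in the IAO basis and charges are IAO charges, at B3LYP-D3(BJ)/def2-SVP. The three new bonds show a bond order of 0.47 for C5-Ha at the transition state, a bond order of 0.46 for C6-Hb and a bond order of 0.31 for C9-C2. Between the hydrogen atoms the calculation has a bond order of 0.38 for Ha-Hb, and within partner B it has a bond order of 1.38 for C9-C6 and a bond order of 1.35 for C5-C2. At C5 the two points of comparison are a charge of -0.29 e on C5 at the reactant end of the path and a charge of -0.25 e on C5 at the transition state. At C9 they are a charge of 0.02 e on C9 at the reactant end of the path and a charge of -0.04 e on C9 at the transition state. Between the partners, the saddle point has a net charge of -0.02 e on partner A at the transition state and a net charge of 0.02 e on partner B at the transition state.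

Progress can be stated bond by bond. C5-Ha stands at 50% of its change in bond order at the transition state, and C6-Hb stands at 49% of its change in bond order. Accordingly, at the transition state, C5-Ha and C6-Hb are about equally far along. For the other two bonds, Ha-Hb stands at 62% of its change in bond order at the transition state, and C9-C2 stands at 32% of its change in bond order. In this pair, Ha-Hb is further along than C9-C2 at the transition state. Over the whole step, along the path the bonds change in one stage. Across the four bonds, the four forming and breaking bonds have made 48% of their change in bond order on average at the transition state, and the calculation assigns a synchronicity of 0.89 at the transition state. The blind forecast that the transition state would be central holds: the transition state is central.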